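The reaction `CCOC(=O)[C:9]#[N+:1][O-:5].C1CC1[C:3]#[CH:2]>>CCOC(=O)[c:9]1[n:1][o:5][c:3](C2CC2)[cH:2]1` starts from two partners whose reacting atoms can be read directly from the drawing. In the first, the ester group stands directly on C9, C9 is triply bonded to N1, and the terminal O5 bears a formal negative charge against the formal positive charge on N1. In the second, a cyclopropyl ring stands on C3 of the triple bond, while C2 at its other end carries one hydrogen. The step drawn here, read from left to right, is a 1,3-dipolar cycloaddition of a nitrile oxide to an alkyne. Two bonds form, C9-C2 and O5-C3, and the reacting atoms make a ring of five atoms at the transition state.

The forecaster reasoned that the ester group would lower the empty orbital of the dipole and make it a fairly electrophilic partner. The cyclopropyl group should act as a mild donor and lower the barrier a little. The forecaster expected a short, stiff triple bond to make the alkyne somewhat less reactive. It also expected the compact, linear dipole to approach at little cost. For the overall change, the forecaster expected a strongly exothermic step, with two pi bonds traded for two sigma bonds and a further gain from the new ring.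

Here the level is ωB97M-V/def2-TZVP//B3LYP-D3(BJ)/def2-SVP in the gas phase, energies are told in electronic energy and a barrier is measured from the separated molecules, save where something else is named. The calculation finds a 12.1 kcal/mol barrier above the separated molecules, in electronic energy at ωB97M-V/def2-TZVP//B3LYP-D3(BJ)/def2-SVP in the gas phase. The blind forecast of 13.0 kcal/mol for the barrier in electronic energy above the separated molecules at ωB97M-V/def2-TZVP//B3LYP-D3(BJ)/def2-SVP in the gas phase lies 0.9 kcal/mol over the calculated value and counts as a hit.

The same saddle point can be quoted in other kinds of energy. Next on the ladder stands a 12.4 kcal/mol barrier above the separated molecules, in electronic energy with zero-point energy at ωB97M-V/def2-TZVP//B3LYP-D3(BJ)/def2-SVP in the gas phase, and then comes a 12.2 kcal/mol barrier above the separated molecules, in enthalpy at ωB97M-V/def2-TZVP//B3LYP-D3(BJ)/def2-SVP in the gas phase. The free energy of activation is the difference in free energy between the transition state and the state from which the count starts, at a stated temperature and standard state. Its harmonic form appears as a 24.0 kcal/mol barrier above the separated molecules, in free energy (harmonic, 1 atm) at ωB97M-V/def2-TZVP//B3LYP-D3(BJ)/def2-SVP in the gas phase. The treatment of low modes gives a 25.2 kcal/mol barrier above the separated molecules, in free energy (low modes after Grimme, 1 atm) at ωB97M-V/def2-TZVP//B3LYP-D3(BJ)/def2-SVP in the gas phase. A change of standard state gives a 22.1 kcal/mol barrier above the separated molecules, in free energy (harmonic, 1 M) at ωB97M-V/def2-TZVP//B3LYP-D3(BJ)/def2-SVP in the gas phase for the harmonic form. With both changes in place, the value is a 23.3 kcal/mol barrier above the separated molecules, in free energy (low modes after Grimme, 1 M) at ωB97M-V/def2-TZVP//B3LYP-D3(BJ)/def2-SVP in the gas phase.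

Every count so far has started from the separated molecules. The reactant end of the path is a minimum of its own, where the two partners form a complex. Counting from there, the calculation has a 15.4 kcal/mol barrier above the complex of the two partners, in electronic energy at ωB97M-V/def2-TZVP//B3LYP-D3(BJ)/def2-SVP in the gas phase. The free-energy counterpart with low modes at the same standard state is a 16.9 kcal/mol barrier above the complex of the two partners, in free energy (low modes after Grimme, 1 M) at ωB97M-V/def2-TZVP//B3LYP-D3(BJ)/def2-SVP in the gas phase.

The path leads on to the product. It ends with a reaction energy that comes to -84.8 kcal/mol between the minima at the two ends of the path, in electronic energy at ωB97M-V/def2-TZVP//B3LYP-D3(BJ)/def2-SVP in the gas phase. The minima also carry a reaction energy that comes to -78.8 kcal/mol between the minima at the two ends of the path, in electronic energy at B3LYP-D3(BJ)/def2-SVP in the gas phase. The two sides show a reaction energy that comes to -90.2 kcal/mol between the separate, relaxed molecules of the two sides, in electronic energy at ωB97M-V/def2-TZVP//B3LYP-D3(BJ)/def2-SVP in the gas phase. On the energy released, the blind forecast of -72.0 kcal/mol for the reaction energy in electronic energy between the separate, relaxed molecules of the two sides at ωB97M-V/def2-TZVP//B3LYP-D3(BJ)/def2-SVP in the gas phase lies 18.2 kcal/mol over the calculated value.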